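Which bonds change in this step, and which atoms end up in which molecule?

Let us start from the groups at the atoms in question, as they stand in the drawing: `O=[c:5]1[o:2][n:6][c:3]([CH2:9]CCc2ccccc2)[o:8]1>>O=[C:5]=[O:2].c1ccc(CC[CH2:9][N:6]=[C:3]=[O:8])cc1`. As drawn, from left to right, this step is a loss of carbon dioxide from a dioxazolone to an isocyanate (the Lossen type).

On the left stands one molecule, a five-membered ring of two carbons, two oxygens and one nitrogen. C5 carries a carbonyl oxygen outside the ring and has O2 and O8 as its neighbours inside it. C3 stands between O8 and N6, with a double bond to N6 as the ring is drawn. Outside the ring, C3 carries C9, a methylene carbon with two hydrogens. C9 is the near end of a chain of three methylene groups, and a phenyl ring closes that chain at its far end. N6, O2 and O8 carry nothing outside the ring.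

On the right stand two molecules. One is carbon dioxide, built from C5, O2 and the carbonyl oxygen. The other is the isocyanate, in which N6 stands between C9 and C3, and C3 stands between N6 and O8.

One bond is new on the product side: C9-N6. Three bonds are gone: C9-C3, N6-O2 and C5-O8. C9 passes from C3 to N6 and carries the whole chain with it. C3-O8 rises to a double bond in the isocyanate. O2-C5 rises to a double bond in carbon dioxide.

Electronic energies in the gas phase are used throughout; each reaction energy is taken between the separate, relaxed molecules of the two sides; one set of geometries, optimised at B3LYP-D3(BJ)/def2-SVP, serves both levels. The reaction energy of this step is -44.2 kcal/mol at B3LYP/def2-SVP, -37.8 kcal/mol at B3LYP-D3(BJ)/def2-SVP; that is a shift of +6.4 kcal/mol. Within the class, over 256 counted steps, shifts run from +3.2 kcal/mol to +4.2 kcal/mol in eight cases of ten, with a median of +3.5 kcal/mol; among those counted, this step lies over that span. On a further step of the class, the reaction energy at B3LYP-D3(BJ)/def2-SVP is estimated as the one at B3LYP/def2-SVP plus 3.5 kcal/mol, give or take 0.7 kcal/mol, that span's farthest reach from its median; what the margin covers is the shift's spread among the counted steps, not the error of either level. Worked on this step, -44.2 kcal/mol plus 3.5 kcal/mol makes -40.7 kcal/mol, against -37.8 kcal/mol at B3LYP-D3(BJ)/def2-SVP, 2.9 kcal/mol away, outside the margin.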